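`C/[N:7]=[C:4](\C)[C:1](N)=[C:5](C)C`

Both reactants share one frame. N7 bears a methyl group and is double-bonded to C4; C4 is joined to C1, which bears an amino group and is double-bonded to C5; C5 carries two methyl groups. The members differ only in the remaining group on C4: a methyl group in `C/[N:7]=[C:4](\C)[C:1](N)=[C:5](C)C` and an amino group in `C/[N:7]=[C:4](\N)[C:1](N)=[C:5](C)C`. Ring closure joins the ends of the chain N7, C4, C1 and C5, and the reacting atoms form a ring of four atoms at the transition state. C5-N7 forms, C1-C5 drops to a single bond, C1-C4 rises to a double bond, and C4-N7 drops to a single bond. The varied group sits on C4, an atom of that ring which gains no new neighbour, and C4 is bonded directly to N7, one end of the new bond.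

The forecaster reasoned that an amino group on C4 would push electron density onto N7 through conjugation with the imine. It expected the lone pair of N7 to become more available for engaging C5 as the ring closed. The forecaster thought that the amino group could feed the old double bond and the new one alike and should stabilize the delocalized transition structure at least as well as the reactant. A methyl group on C4 was thought to be a weak inductive donor that could offer none of this. The forecaster expected the amino member to have the lower barrier, and it guessed a size for the gap.

Unless something else is named, an energy here is an electronic energy at ωB97M-V/def2-TZVP on geometries from B3LYP-D3(BJ)/def2-SVP in the gas phase, and a barrier is counted from the minimum at the reactant end of the path. The blind forecast that the amino member would have the lower barrier does not hold: the barrier in electronic energy above the minimum at the reactant end of the path at ωB97M-V/def2-TZVP//B3LYP-D3(BJ)/def2-SVP in the gas phase for the methyl member, 41.3 kcal/mol, is lower than that for the amino member, 45.4 kcal/mol. As for the size of the gap between the two barriers, the blind forecast of 2.0 kcal/mol for the gap by which the amino member would lie below the other, both barriers taken in electronic energy above the minimum at the reactant end of the path at ωB97M-V/def2-TZVP//B3LYP-D3(BJ)/def2-SVP in the gas phase, came out 6.1 kcal/mol too large. In the calculation, the barrier in electronic energy above the minimum at the reactant end of the path at ωB97M-V/def2-TZVP//B3LYP-D3(BJ)/def2-SVP in the gas phase of the amino member lies 4.1 kcal/mol above that of the methyl member.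

The next thing to look at is each member's transition state. Bond orders are Wiberg bond orders in the IAO basis and charges are IAO charges, at B3LYP-D3(BJ)/def2-SVP. The transition state is central in both members. The bond to ask about is C5-N7, with N7 at one end. Along the forming bond, C5-N7 at the transition state of the amino member, 2.06 Å, is shorter than that bond at the transition state of the methyl member, 2.10 Å. At the nitrogen end, the charge on N7 at the transition state of the methyl member, -0.30 e, is more positive than that at the transition state of the amino member, -0.34 e. At the carbon end, the charge on C5 at the transition state of the methyl member, 0.15 e, and that at the transition state of the amino member, 0.17 e, are about the same.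

The step ends at `CC1=C(N)C(C)(C)N1C` and `CN1C(N)=C(N)C1(C)C`, each with a four-membered ring. Across the whole step, the reaction energy in electronic energy between the minima at the two ends of the path at ωB97M-V/def2-TZVP//B3LYP-D3(BJ)/def2-SVP in the gas phase for the amino member, 19.2 kcal/mol, is higher than that for the methyl member, 9.8 kcal/mol. The calculation also gives a barrier of 39.5 kcal/mol in electronic energy above the minimum at the reactant end of the path at B3LYP-D3(BJ)/def2-SVP in the gas phase for the methyl member, beside a barrier of 44.9 kcal/mol in electronic energy above the minimum at the reactant end of the path at B3LYP-D3(BJ)/def2-SVP in the gas phase for the amino member.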